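`Br[c:7]1o[cH:3][cH:6][cH:4]1.O=C1C=C(Cl)C(=O)[CH:5]=[CH:9]1`

Start with the ring in which the bonds change: at the saddle point of this step the reacting atoms form a ring of six atoms. Trace it for yourself: from C7 go to C4, C6 and C3, then on to C5 and C9, and back to C7. You can find every one of these labels in the reaction as drawn, `Br[c:7]1o[cH:3][cH:6][cH:4]1.O=C1C=C(Cl)C(=O)[CH:5]=[CH:9]1>>O=C1C=C(Cl)C(=O)[C@@H:5]2[C@H:3]3O[C@:7](Br)([CH:4]=[CH:6]3)[C@H:9]12`. The step drawn here, read from left to right, is a Diels-Alder reaction.

What must change along that ring? Two bonds form, C7-C9 and C3-C5. C7-C4, C6-C3 and C9-C5 each drop to a single bond, and C4-C6 rises to a double bond. In the product the oxygen bridges C3 and C7, and C7 carries the bromine. The saddle point itself is endo.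

Where do the structures come from? The saddle point and the minima on both sides were optimised at B3LYP-D3(BJ)/def2-SVP, and every other level you meet here is a single point on those geometries. Now put the open questions to yourself. What does each of the other levels do to the barrier? How high is the barrier at each level? What becomes of the reaction energy?

From here on, energies are given in electronic energy at B3LYP-D3(BJ)/def2-SVP in the gas phase and a barrier is counted from the separated molecules, unless something else is named.

Take the level that shares its basis set with the geometry's own level. What happens to the barrier there? In electronic energy in the gas phase, the change from B3LYP-D3(BJ)/def2-SVP to B3LYP/def2-SVP//B3LYP-D3(BJ)/def2-SVP raises the barrier, counted from the separated molecules, by 12.0 kcal/mol. Next comes a level with another functional and another basis set. In electronic energy in the gas phase, the change from B3LYP-D3(BJ)/def2-SVP to M06-2X/6-31G(d)//B3LYP-D3(BJ)/def2-SVP moves the barrier, counted from the separated molecules, by 0.2 kcal/mol: the two values count as about the same. One level remains, with that second functional and a third basis set. In electronic energy in the gas phase, the change from B3LYP-D3(BJ)/def2-SVP to M06-2X/def2-TZVP//B3LYP-D3(BJ)/def2-SVP raises the barrier, counted from the separated molecules, by 3.7 kcal/mol.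

You have the shifts, so what are the barriers themselves? In the calculation, one set of structures, the saddle point and the minima on both sides as optimised at B3LYP-D3(BJ)/def2-SVP, gives a barrier in electronic energy above the separated molecules in the gas phase of 11.3 kcal/mol at B3LYP-D3(BJ)/def2-SVP, 23.3 kcal/mol at B3LYP/def2-SVP, 11.1 kcal/mol at M06-2X/6-31G(d) and 15.0 kcal/mol at M06-2X/def2-TZVP.

Now the reaction energies, taken in the same order of levels. The geometry's own level returns a -8.3 kcal/mol reaction energy in electronic energy between the separate, relaxed molecules of the two sides at B3LYP-D3(BJ)/def2-SVP in the gas phase. Next stands a 3.0 kcal/mol reaction energy in electronic energy between the separate, relaxed molecules of the two sides at B3LYP/def2-SVP//B3LYP-D3(BJ)/def2-SVP in the gas phase. The two remaining levels carry a -14.2 kcal/mol reaction energy in electronic energy between the separate, relaxed molecules of the two sides at M06-2X/6-31G(d)//B3LYP-D3(BJ)/def2-SVP in the gas phase and a -8.6 kcal/mol reaction energy in electronic energy between the separate, relaxed molecules of the two sides at M06-2X/def2-TZVP//B3LYP-D3(BJ)/def2-SVP in the gas phase.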